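Read from the drawing, `Cl[C:1]([CH:8]=[CH2:9])=[CH2:4].c1coc([C:5](c2ccco2)=[S:6])c1>>Cl[C:1]1=[CH:8][CH2:9][C:5](c2ccco2)(c2ccco2)[S:6][CH2:4]1` places a chlorine atom on C1, an inner carbon of the diene, directly beside the methylene end C4; the other methylene end, C9, lies two bonds from C1 through C8. On the partner, two furan rings sit on C5, and S6 carries no substituent. The bonds C9-C5 and C4-S6 form, and C8-C1 rises to a double bond. C9-C8 drops to a single bond, C1-C4 drops to a single bond and C5-S6 drops to a single bond. The product is a six-membered ring with one sulfur atom in it, and the chlorine stays on a ring double bond.

The step drawn here, read from left to right, is a hetero-Diels-Alder reaction of a diene with a thiocarbonyl compound.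

How high is the barrier of this step? And which number answers that, given that one saddle point can be quoted in several kinds of energy, at several levels and in several media?

What follows is electronic energy at ωB97M-V/def2-TZVP on geometries from B3LYP-D3(BJ)/def2-SVP in the gas phase, with each barrier counted from the separated molecules, wherever nothing else is named. On that footing, the step faces a 14.1 kcal/mol barrier at ωB97M-V/def2-TZVP//B3LYP-D3(BJ)/def2-SVP in the gas phase, in electronic energy, above the separated molecules. Zero-point energy comes in next, with a 14.7 kcal/mol barrier at ωB97M-V/def2-TZVP//B3LYP-D3(BJ)/def2-SVP in the gas phase, in electronic energy with zero-point energy, above the separated molecules. Enthalpy brings a 14.4 kcal/mol barrier at ωB97M-V/def2-TZVP//B3LYP-D3(BJ)/def2-SVP in the gas phase, in enthalpy, above the separated molecules. The free-energy count stands at a 27.5 kcal/mol barrier at ωB97M-V/def2-TZVP//B3LYP-D3(BJ)/def2-SVP in the gas phase, in free energy (harmonic, 1 atm), above the separated molecules.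

The treatment of low modes after Grimme places each vibration's entropy between that of a harmonic oscillator and that of a free rotor, closer to the rotor the softer the vibration, and leaves zero-point energy and enthalpy harmonic. With that treatment the calculation reports a 28.6 kcal/mol barrier at ωB97M-V/def2-TZVP//B3LYP-D3(BJ)/def2-SVP in the gas phase, in free energy (low modes after Grimme, 1 atm), above the separated molecules. The standard state comes next: the harmonic treatment gives a 25.6 kcal/mol barrier at ωB97M-V/def2-TZVP//B3LYP-D3(BJ)/def2-SVP in the gas phase, in free energy (harmonic, 1 M), above the separated molecules, and the treatment after Grimme gives a 26.7 kcal/mol barrier at ωB97M-V/def2-TZVP//B3LYP-D3(BJ)/def2-SVP in the gas phase, in free energy (low modes after Grimme, 1 M), above the separated molecules.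

What do other levels give for the same structures? On the geometries optimised at B3LYP-D3(BJ)/def2-SVP, the saddle point's and those of the minima on both sides, the barrier in electronic energy above the separated molecules in the gas phase comes to 7.5 kcal/mol at B3LYP-D3(BJ)/def2-SVP, 12.3 kcal/mol at M06-2X/6-311+G(d,p), 12.6 kcal/mol at M06-2X/6-31G(d), 14.0 kcal/mol at ωB97X-D/6-311+G(d,p) and 14.1 kcal/mol at ωB97M-V/def2-TZVP. Taking the level of the geometries as the reference, going from B3LYP-D3(BJ)/def2-SVP to M06-2X/6-311+G(d,p)//B3LYP-D3(BJ)/def2-SVP, in electronic energy in the gas phase, raises the barrier, counted from the separated molecules, by 4.8 kcal/mol. In the same comparison, going from B3LYP-D3(BJ)/def2-SVP to M06-2X/6-31G(d)//B3LYP-D3(BJ)/def2-SVP, in electronic energy in the gas phase, raises the barrier, counted from the separated molecules, by 5.1 kcal/mol, and going from B3LYP-D3(BJ)/def2-SVP to ωB97X-D/6-311+G(d,p)//B3LYP-D3(BJ)/def2-SVP, in electronic energy in the gas phase, raises the barrier, counted from the separated molecules, by 6.5 kcal/mol.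

Continuum solvent comes last, with two models for each of two solvents. Going from the gas phase to a conductor-like polarizable continuum model of toluene at B3LYP-D3(BJ)/def2-SVP, in electronic energy, raises the barrier, counted from the separated molecules, by 1.3 kcal/mol, and going from the gas phase to the SMD (solvation model based on density) continuum model of toluene at B3LYP-D3(BJ)/def2-SVP, in electronic energy, raises the barrier, counted from the separated molecules, by 1.6 kcal/mol. For the second solvent, going from the gas phase to a conductor-like polarizable continuum model of acetonitrile at B3LYP-D3(BJ)/def2-SVP, in electronic energy, raises the barrier, counted from the separated molecules, by 2.7 kcal/mol, and going from the gas phase to the SMD (solvation model based on density) continuum model of acetonitrile at B3LYP-D3(BJ)/def2-SVP, in electronic energy, raises the barrier, counted from the separated molecules, by 2.2 kcal/mol.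

Where does the step lead? The path ends with a -17.9 kcal/mol reaction energy at B3LYP-D3(BJ)/def2-SVP in the gas phase, in electronic energy, between the minima at the two ends of the path. The same path carries a -27.9 kcal/mol reaction energy at ωB97M-V/def2-TZVP//B3LYP-D3(BJ)/def2-SVP in the gas phase, in electronic energy, between the minima at the two ends of the path.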